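Which bonds change in the step `CC(C)C/[C:10](=[C:1](\C)[N-:6][N+:9]#[C:4]C)[CH3:7]>>CC(C)C[C:10](/[C:1](C)=[N:6]\[N:9]=[CH:4]\C)=[CH2:7]`, between which named atoms, and what does its barrier come to? The bond H7-C4 has to form and the bond H7-C7 has to break. The step drawn here, read from left to right, is a [1,6] shift of hydrogen from a methyl group, cis to the dipole on the far carbon of the vinyl group, to the nitrile carbon of an N-vinyl nitrile imine, giving an azine. This shift is one of two rival steps of this nitrile imine, and this calculation does not show it to beat the other, ring closure to a 4H-pyrazole. The reactant is a nitrile imine whose reacting chain runs C4, N9, N6, C1, C10, C7. C4 bears a methyl group and is triple-bonded to N9, which carries the positive formal charge. N6 carries the negative formal charge and is singly bonded to N9 and to C1. C1 also bears a methyl group and is double-bonded to C10. C10 bears an isobutyl group and C7, the methyl carbon that holds H7. The product is an azine with no formal charge on either nitrogen. In it C4 holds the former H7 beside its methyl group, and N9-C4 is drawn as a double bond. C1-N6 rises to a double bond, and C10-C1 drops to a single bond. C7-C10 rises to a double bond, and C7 is a methylene end. Nothing was optimised in a solvent model: the gas-phase geometries are kept, and the energy in such a model is computed on them as they are; as its zero a barrier has the reactant at its lowest located minimum; all barriers rest on electronic energies from B3LYP-D3(BJ)/def2-SVP. This step's barrier is 22.9 kcal/mol in the gas phase and 22.6 kcal/mol in a conductor-like polarizable continuum model of toluene: a change of -0.3 kcal/mol. Across the 99 steps counted in this class, the shift of the barrier has -0.3 kcal/mol as its median and -0.5 kcal/mol to -0.1 kcal/mol as the span of eight in ten; this step, itself not counted, lies within that span. Where a further step of this class comes in, the estimate of the barrier in the conductor-like model of toluene is the value in the gas phase less 0.3 kcal/mol; the margin that goes with the estimate is 0.2 kcal/mol, the span's greatest distance from the median; the margin tells how well the one medium's barrier can stand in for the other's, nothing on the continuum model's accuracy; at 0.2 kcal/mol the margin is over half of the median's 0.3 kcal/mol: the rule says which way the barrier shifts rather than how far. For the step at hand, 22.9 kcal/mol less 0.3 kcal/mol gives 22.6 kcal/mol, the very value computed in the conductor-like model of toluene, to the tenth; with nothing taken off the gap would be 0.3 kcal/mol.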